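`COC(=O)O[C:6]1=[CH:4][CH:1]=[CH:8][C@H:5]1[SiH3:2]`

What can be read from the structures alone? The ring has five carbons. The silyl group is bonded to C5, the one ring carbon that carries a hydrogen and has no double bond. Right next to it, on C6, stands the methyl carbonate group, bound through an oxygen. The reaction as drawn is `COC(=O)O[C:6]1=[CH:4][CH:1]=[CH:8][C@H:5]1[SiH3:2]>>COC(=O)O[C@:6]1([SiH3:2])[CH:4]=[CH:1][CH:8]=[CH:5]1`. As drawn, from left to right, this step is a [1,5]-sigmatropic shift of a silyl group around a cyclopentadiene ring.

What has to change? Si2-C6 forms and Si2-C5 breaks. C5-C8 rises to a double bond, and so does C4-C1. C6-C4 drops to a single bond, and so does C1-C8. The saddle point and the minima on both sides were optimised at B3LYP-D3(BJ)/def2-SVP, and every other level named here is a single point on those geometries. Three questions stay open. How high is the barrier at each level, what reaction energy does each level give, and how far does each barrier stand from the number at the geometry's own level?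

What follows is electronic energy at B3LYP-D3(BJ)/def2-SVP in the gas phase wherever nothing else is named, with each barrier counted from the reactant at its lowest located minimum. For the silyl shift, the calculation finds a 16.5 kcal/mol barrier in electronic energy above the reactant at its lowest located minimum at B3LYP-D3(BJ)/def2-SVP in the gas phase. What does a different functional give with the same basis set? The same geometries carry a 14.2 kcal/mol barrier in electronic energy above the reactant at its lowest located minimum at PBE0-D3(BJ)/def2-SVP//B3LYP-D3(BJ)/def2-SVP in the gas phase. A sceptic then asks for a third level, and those geometries yield a 17.6 kcal/mol barrier in electronic energy above the reactant at its lowest located minimum at ωB97X-D/6-311+G(d,p)//B3LYP-D3(BJ)/def2-SVP in the gas phase. The fourth level brings a 16.9 kcal/mol barrier in electronic energy above the reactant at its lowest located minimum at ωB97X-D/def2-TZVP//B3LYP-D3(BJ)/def2-SVP in the gas phase.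

What about the two ends of the step? The geometry's own level has a reaction energy of 8.2 kcal/mol in electronic energy between the separate, relaxed molecules of the two sides at B3LYP-D3(BJ)/def2-SVP in the gas phase. The second level has a reaction energy of 8.7 kcal/mol in electronic energy between the separate, relaxed molecules of the two sides at PBE0-D3(BJ)/def2-SVP//B3LYP-D3(BJ)/def2-SVP in the gas phase. The third level brings a reaction energy of 8.0 kcal/mol in electronic energy between the separate, relaxed molecules of the two sides at ωB97X-D/6-311+G(d,p)//B3LYP-D3(BJ)/def2-SVP in the gas phase. The fourth level brings a reaction energy of 8.4 kcal/mol in electronic energy between the separate, relaxed molecules of the two sides at ωB97X-D/def2-TZVP//B3LYP-D3(BJ)/def2-SVP in the gas phase.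

How large is each difference in the barrier, taken level by level? For the second level, set against B3LYP-D3(BJ)/def2-SVP, PBE0-D3(BJ)/def2-SVP//B3LYP-D3(BJ)/def2-SVP lowers the barrier, counted from the reactant at its lowest located minimum, by 2.3 kcal/mol, both in electronic energy in the gas phase. For the third, set against B3LYP-D3(BJ)/def2-SVP, ωB97X-D/6-311+G(d,p)//B3LYP-D3(BJ)/def2-SVP raises the barrier, counted from the reactant at its lowest located minimum, by 1.1 kcal/mol, both in electronic energy in the gas phase. For the fourth, set against B3LYP-D3(BJ)/def2-SVP, ωB97X-D/def2-TZVP//B3LYP-D3(BJ)/def2-SVP moves the barrier, counted from the reactant at its lowest located minimum, by 0.4 kcal/mol, which counts as about the same, both in electronic energy in the gas phase.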